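`C[CH:4]=[O:9].N/N=[CH:3]\[NH2:8]`

Acetaldehyde brings a carbonyl carbon, C4, that bears a methyl group and one hydrogen and is double-bonded to O9. Its partner brings C3, which bears the hydrogen H3, the amino nitrogen N8 and a double bond to a nitrogen that itself carries an amino group; N8 holds two hydrogens, one of them H8. The step as drawn: `C[CH:4]=[O:9].N/N=[CH:3]\[NH2:8]>>C[CH2:4][OH:9].NN=[C:3]=[NH:8]`.

This step is classed by the bonds that change in it: a carbon-hydrogen bond forms, a hydrogen-oxygen bond forms, a carbon-hydrogen bond breaks, a hydrogen-nitrogen bond breaks, a carbon-nitrogen single bond becomes a double bond and a carbon-oxygen double bond becomes a single bond; the other members are steps that start from two molecules, taken from a public data set and computed anew, that share this pattern. The sorting looks at the changing bonds and at which of them share an atom, at nothing beyond in the molecules; the members hold up to 9 non-hydrogen atoms.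

Two hydrogens change partners between the molecules. H3 comes off C3 and lands on the carbonyl carbon: H3-C3 breaks and C4-H3 forms. H8 comes off N8 and lands on the carbonyl oxygen: H8-N8 breaks and O9-H8 forms. N8-C3 rises to a double bond, and C4-O9 drops to a single bond. At the saddle point the reacting atoms form a ring of six atoms, running C4, H3, C3, N8, H8, O9. The products are ethanol, whose C4 now bears two hydrogens and whose O9 bears the former H8, and a carbodiimide, whose C3 bears no hydrogen and two double bonds to nitrogen, with one hydrogen left on N8.

Counted from the separated molecules: electronic energies, gas phase, geometries from B3LYP-D3(BJ)/def2-SVP throughout. Between B3LYP/def2-SVP and B3LYP-D3(BJ)/def2-SVP this step's barrier moves by -3.6 kcal/mol: from 47.6 kcal/mol to 44.0 kcal/mol. Of its class 47 steps are computed alike: for them that move has a median of -4.5 kcal/mol, and eight of ten lie between -6.1 kcal/mol and -3.6 kcal/mol: this step lies at the upper edge of that span. What carries over to a next step computed alike is the barrier at B3LYP/def2-SVP plus the class's median, with an allowance of 1.6 kcal/mol, as an estimate of the barrier at B3LYP-D3(BJ)/def2-SVP: the sum lay that near in eight of ten or more of the steps counted. This step's own barriers, 47.6 kcal/mol at B3LYP/def2-SVP and 44.0 kcal/mol at B3LYP-D3(BJ)/def2-SVP, differ by 3.6 kcal/mol; once the median is added the distance is 0.9 kcal/mol (the sum: 43.1 kcal/mol): within the allowance. This step is itself among the 47 steps counted.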